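The propyl member: `CCC[N:8]([SiH3:5])[C:1](C)=[O:9]>>CCC/[N:8]=[C:1](\C)[O:9][SiH3:5]`. The 3-fluorophenyl member: `C[C:1](=[O:9])[N:8](c1cccc(F)c1)[SiH3:5]>>C/[C:1]([O:9][SiH3:5])=[N:8]\c1cccc(F)c1`.

Read from left to right, both reactions drawn here are of one class: each is a 1,3-shift of a silyl group from nitrogen to oxygen.

Both reactions share one reacting framework: C1 carries a methyl group and a double bond to O9, and a single bond joins C1 to N8, which also bears a silyl group through Si5. Silicon carries three hydrogens in both. Each reactant is an amide with silicon on its nitrogen. In both the propyl member and the 3-fluorophenyl member, the Si5-O9 bond forms and the Si5-N8 bond breaks. N8-C1 rises to a double bond, and C1-O9 drops to a single bond. The one group that differs stands directly on N8, itself an atom that loses a bond in the reaction. The propyl member has a straight chain of three carbons there, joined to N8 through a methylene end. The 3-fluorophenyl member has a benzene ring there, joined to N8 through one ring carbon; the fluorine stands on a ring carbon meta to that position, with one ring carbon between the two. Each product is a silyl imidate, in which O9 bears the silyl group and N8 is bonded to C1 and the varied group.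

The zero of both barriers is the reactant at its lowest located minimum; the barriers are given in electronic energy, in the gas phase; two barriers that lie 1.0 kcal/mol or less apart count as too close to call; no structure is optimised anew for either level: the geometries are those of B3LYP-D3(BJ)/def2-SVP. The propyl member comes to a barrier of 14.0 kcal/mol at B3LYP-D3(BJ)/def2-SVP, the 3-fluorophenyl member to one of 12.2 kcal/mol: the two lie 1.8 kcal/mol apart, and the 3-fluorophenyl member has the lower barrier. At ωB97M-V/def2-TZVP the barrier is 11.4 kcal/mol for the propyl member and 10.6 kcal/mol for the 3-fluorophenyl member; with 0.8 kcal/mol between the two, the barriers are too close to call. Going from B3LYP-D3(BJ)/def2-SVP to ωB97M-V/def2-TZVP, the barrier of the propyl member moves by -2.6 kcal/mol, that of the 3-fluorophenyl member by -1.6 kcal/mol; the gap, the 3-fluorophenyl member's barrier less the propyl member's, goes from -1.8 kcal/mol to -0.8 kcal/mol: a move of 1.0 kcal/mol. Among 244 counted pairs that 171 reactions of the class form, the same change of level moves a barrier by 2.1 kcal/mol in the median and a pair's gap by 0.4 kcal/mol, sizes without sign; eight of ten gaps move by 0.8 kcal/mol or less; where the gap is called at B3LYP-D3(BJ)/def2-SVP, in 162 pairs, the order holds at ωB97M-V/def2-TZVP in 134, turns in none and is too close to call in 28; the count takes in this pair too. Turning to a further pair of the class, the estimate of the gap at ωB97M-V/def2-TZVP is the gap at B3LYP-D3(BJ)/def2-SVP, to within 0.8 kcal/mol in eight cases of ten; a barrier by itself moves by 2.1 kcal/mol in the median, at least twice as far as a gap (0.4 kcal/mol); these numbers are on the change of level alone, not on how true either level is. This pair's gap moves by 1.0 kcal/mol, beyond the allowance of 0.8 kcal/mol; the order of the two is called at B3LYP-D3(BJ)/def2-SVP and too close to call at ωB97M-V/def2-TZVP.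

How often such an estimate holds was counted on some computed cases of the class; for further cases it may hold less often.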